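`COC(=O)[C:6]#[N+:7][N-:1]C.C[Si](C)(C)[C:4]#[CH:2]`

Notes to self on this step. Bonds to make: C6-C4 and N1-C2. Bonds to break: none as drawn, since every bond on the left still joins the same two atoms on the right. The reaction with its labels: `COC(=O)[C:6]#[N+:7][N-:1]C.C[Si](C)(C)[C:4]#[CH:2]>>COC(=O)[c:6]1[n:7][n:1](C)[cH:2][c:4]1[Si](C)(C)C`. As drawn, from left to right, this step is a 1,3-dipolar cycloaddition of a nitrile imine to an alkyne.

Reading the structures, starting with the nitrile imine `C[N-:1][N+:7]#[C:6]C(=O)OC`. The ester group sits on C6, C6 is triple-bonded to N7, N7 is joined to N1, and N1 carries a methyl group. The formal charges are plus on N7 and minus on N1. C6, N7 and N1 are the three-atom unit, with N7 in the middle and C6 and N1 as its two ends.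

Then the alkyne `[CH:2]#[C:4][Si](C)(C)C`. C4 carries the trimethylsilyl group and is triple-bonded to C2, the end of the alkyne that carries hydrogen. C4 and C2 are the two atoms that meet the ends of the three-atom unit: C4 goes to C6, and C2 goes to N1.

The result is `COC(=O)[c:6]1[n:7][n:1](C)[cH:2][c:4]1[Si](C)(C)C`, a five-membered ring that runs C6, N7, N1, C2, C4 and back to C6. The ester group stays on C6 and the trimethylsilyl group stays on C4, which puts those two groups on neighbouring ring atoms. The methyl group stays on N1, next to the ring carbon C2 with its hydrogen. C6-N7 and C4-C2, both drawn triple on the left, are ring bonds on the right, and N7-N1 is a ring bond as well.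

Two conventions for these notes. Here by bond order is meant the Wiberg bond order in the IAO basis. Also, unless the sentence names something else, read every energy as electronic energy at B3LYP-D3(BJ)/def2-SVP in the gas phase and every barrier as measured from the complex of the two partners.

Where does the transition state lie? The transition state comes at 24% of the stretch of the path in which the bonds change.

The atoms to look at now are C6 and C4 on one side, N1 and C2 on the other. 25% into the stretch of the path in which the bonds change, the electronic energy at B3LYP-D3(BJ)/def2-SVP in the gas phase stands at 9.6 kcal/mol above the complex of the two partners; C6-C4 is 2.40 Å long (bond order 0.22), N1-C2 is 2.37 Å long (0.20).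

How high is the barrier? The calculation gives a 9.6 kcal/mol barrier at B3LYP-D3(BJ)/def2-SVP in the gas phase, in electronic energy, above the complex of the two partners. Right beside it stands an 11.4 kcal/mol barrier at ωB97M-V/def2-TZVP//B3LYP-D3(BJ)/def2-SVP in the gas phase, in electronic energy, above the complex of the two partners.

How far have the bond changes come at the transition state? Judged by how far the bond changes have come at the transition state, 15% on average (under 40% early, over 60% late), the transition state is early; the per cent of the stretch says where it lies on the way, which is another measure. In the calculation, the path runs in one stage.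

Now the same two pairs of atoms, C6 with C4 and N1 with C2, toward the close of the stretch. 98% into the stretch of the path in which the bonds change, the electronic energy at B3LYP-D3(BJ)/def2-SVP in the gas phase stands at 77.5 kcal/mol below the complex of the two partners; C6-C4 is 1.51 Å long (bond order 1.21), N1-C2 is 1.45 Å long (1.18).

At 98% of that stretch the path is not yet at its end: the energy there lies 26.9 kcal/mol above the minimum at the product end of the path. For the step as a whole, the computed value is a reaction energy of -104.4 kcal/mol at B3LYP-D3(BJ)/def2-SVP in the gas phase, in electronic energy, between the minima at the two ends of the path.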